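Student: What changes at the sulfur atoms when this anion meets this disulfide, and how much does the step cost?

Tutor: Begin with the drawing, and look at what surrounds each reacting atom: `COC[S-:3].C[S:1][S:2]c1cccc(C#N)c1>>COC[S:3][S:2]c1cccc(C#N)c1.C[S-:1]`. On the left, S3 carries the negative charge and sits on a methylene carbon, and that carbon also bears a methoxy group. In the disulfide, S1 carries a methyl group, while S2 carries a benzene ring with a cyano group in the meta position. Reading across the arrow, S3-S2 forms and S2-S1 breaks, and S1 ends up with the negative charge. As drawn, from left to right, this step is a thiol-disulfide exchange, in which a thiolate attacks one sulfur of a disulfide and the other sulfur leaves as a thiolate. This calculation treats one thiolate anion and one disulfide in a continuum model of the solvent, with no explicit solvent molecule and with no thiol or added base. For the names used from here on, partner A is `COC[S-:3]`, which bears S3, and partner B is `C[S:1][S:2]c1cccc(C#N)c1`, which bears S1 and S2.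

That leaves several open questions. How long are the two bonds at the saddle point, and how far has each one come? Which partner gives electrons? What does it cost to bend each partner into shape?

Take the geometry to begin with. The optimised structure has 2.44 Å for S3-S2 and 2.56 Å for S2-S1 at the transition state, along with an angle S3-S2-S1 of 179° at the transition state. For comparison, the ends of the path have an S2-S1 distance of 2.13 Å at the reactant end of the path and an S3-S2 distance of 2.17 Å at the product end of the path.

Now for the progress of each bond, where charges are IAO charges and bond orders are Wiberg bond orders in the IAO basis, at B3LYP-D3(BJ)/ma-def2-SVP (with p functions on hydrogen). S3-S2 has made 60% of its change in bond order at the transition state, and S2-S1 has made 63% of its change in bond order. At the transition state, S2-S1 and S3-S2 are about equally far along. Where on the path does this point lie? The transition state is late.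

Next, the electrons. Which orbital pair has the narrower gap? The gap from the HOMO of partner B to the LUMO of partner A at B3LYP-D3(BJ)/ma-def2-SVP (with p functions on hydrogen), 7.2 eV, is larger than the gap from the HOMO of partner A to the LUMO of partner B at B3LYP-D3(BJ)/ma-def2-SVP (with p functions on hydrogen), 3.1 eV. And where does the charge go? S3 begins with a charge of -0.83 e on S3 at the reactant end of the path and arrives at a charge of -0.37 e on S3 at the transition state. For S1, the same path has a charge of -0.04 e on S1 at the reactant end of the path and a charge of -0.45 e on S1 at the transition state. Overall, partner A has given up 0.59 e of charge at the transition state.

We can turn to the energies now, and for these, what follows is electronic energy at M06-2X/def2-TZVP on geometries from B3LYP-D3(BJ)/ma-def2-SVP (with p functions on hydrogen) in a conductor-like polarizable continuum model of water, with each barrier counted from the separated molecules, wherever nothing else is named; the geometries were optimised in that medium too. What about the cost of bending? The electronic distortion energy of partner A at B3LYP-D3(BJ)/ma-def2-SVP (with p functions on hydrogen) in a conductor-like polarizable continuum model of water, 0.5 kcal/mol, is smaller than that of partner B, 18.3 kcal/mol. Set against those costs stands an electronic interaction energy of -21.4 kcal/mol between the two distorted partners at the transition state at B3LYP-D3(BJ)/ma-def2-SVP (with p functions on hydrogen) in a conductor-like polarizable continuum model of water.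

How high is the barrier, then? The calculation gives a 5.7 kcal/mol barrier in electronic energy above the separated molecules at M06-2X/def2-TZVP//B3LYP-D3(BJ)/ma-def2-SVP (with p functions on hydrogen) in a conductor-like polarizable continuum model of water. And where does the step end? It finishes with a reaction energy that comes to 3.1 kcal/mol in electronic energy between the separate, relaxed molecules of the two sides at M06-2X/def2-TZVP//B3LYP-D3(BJ)/ma-def2-SVP (with p functions on hydrogen) in a conductor-like polarizable continuum model of water.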